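In the step `FC(F)(F)[C:2]([CH:1]=[CH2:7])=[CH2:4].FC(F)[CH:6]=[O:5]>>FC(F)[C@H:6]1[CH2:4][C:2](C(F)(F)F)=[CH:1][CH2:7][O:5]1`, a trifluoromethyl group sits on C2 of the diene, directly beside the methylene end C4, while C1 links C2 to the other methylene end, C7. The aldehyde carries a difluoromethyl group on its carbonyl carbon C6, which is double-bonded to O5. As drawn, from left to right, this step is a hetero-Diels-Alder reaction of a diene with a heterodienophile. C4-C6 and C7-O5 form and close a ring of six atoms. C6-O5, C4-C2 and C1-C7 each drop to a single bond, and C2-C1 gains double-bond character.

The forecaster reasoned that the difluoromethyl group would make the aldehyde a good acceptor. It argued that the trifluoromethyl group would make the diene a poor donor. The forecaster concluded that these effects would pull in opposite directions and that the barrier would be eased only somewhat. The forecaster reasoned that the strong new carbon-oxygen sigma bond would make the step clearly downhill. It expected less energy to be released than in an all-carbon analogue because it judged the lost carbon-oxygen pi bond to be strong.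

The setting, unless another is named: electronic energy, ωB97M-V/def2-TZVP//B3LYP-D3(BJ)/def2-SVP, the gas phase, with a barrier measured from the separated molecules. The transition state is endo, with the reacting atoms in a ring of six. This saddle point has a barrier of 20.1 kcal/mol in electronic energy above the separated molecules at ωB97M-V/def2-TZVP//B3LYP-D3(BJ)/def2-SVP in the gas phase. The blind forecast of 27.0 kcal/mol for the barrier in electronic energy above the separated molecules at ωB97M-V/def2-TZVP//B3LYP-D3(BJ)/def2-SVP in the gas phase lies 6.9 kcal/mol over the calculated value.

The kinds of energy come next. With zero-point energy, the calculation reaches a barrier of 22.0 kcal/mol in electronic energy with zero-point energy above the separated molecules at ωB97M-V/def2-TZVP//B3LYP-D3(BJ)/def2-SVP in the gas phase. Enthalpy comes to a barrier of 21.1 kcal/mol in enthalpy above the separated molecules at ωB97M-V/def2-TZVP//B3LYP-D3(BJ)/def2-SVP in the gas phase. Harmonic free energy stands at a barrier of 35.2 kcal/mol in free energy (harmonic, 1 atm) above the separated molecules at ωB97M-V/def2-TZVP//B3LYP-D3(BJ)/def2-SVP in the gas phase. Treating the low modes after Grimme gives a barrier of 36.0 kcal/mol in free energy (low modes after Grimme, 1 atm) above the separated molecules at ωB97M-V/def2-TZVP//B3LYP-D3(BJ)/def2-SVP in the gas phase. The standard state of a free energy names the reference pressure or concentration of each species, and for dissolved species that reference is a fixed concentration. On the concentration scale, harmonic free energy gives a barrier of 33.3 kcal/mol in free energy (harmonic, 1 M) above the separated molecules at ωB97M-V/def2-TZVP//B3LYP-D3(BJ)/def2-SVP in the gas phase. The Grimme treatment on that scale gives a barrier of 34.1 kcal/mol in free energy (low modes after Grimme, 1 M) above the separated molecules at ωB97M-V/def2-TZVP//B3LYP-D3(BJ)/def2-SVP in the gas phase.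

The count may also start from the complex that the two molecules form. From that minimum, the calculation has a barrier of 23.7 kcal/mol in electronic energy above the complex of the two partners at ωB97M-V/def2-TZVP//B3LYP-D3(BJ)/def2-SVP in the gas phase. Harmonic free energy from the same start gives a barrier of 27.5 kcal/mol in free energy (harmonic, 1 atm) above the complex of the two partners at ωB97M-V/def2-TZVP//B3LYP-D3(BJ)/def2-SVP in the gas phase. The distance between the two zeros is the next question. Counted from the complex of the two partners the barrier in electronic energy at B3LYP-D3(BJ)/def2-SVP in the gas phase is 6.0 kcal/mol higher than counted from the separated molecules. Keep basis-set superposition in mind: with a double-zeta basis, partners that sit close use each other's basis functions, so the complex and the saddle point both come out a few kcal/mol too low relative to the separated molecules.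

Where does the step lead? The calculation finds a -36.6 kcal/mol reaction energy in electronic energy between the separate, relaxed molecules of the two sides at ωB97M-V/def2-TZVP//B3LYP-D3(BJ)/def2-SVP in the gas phase. The blind forecast of -23.0 kcal/mol for the reaction energy in electronic energy between the separate, relaxed molecules of the two sides at ωB97M-V/def2-TZVP//B3LYP-D3(BJ)/def2-SVP in the gas phase lies 13.6 kcal/mol over the calculated value. The step has a -31.4 kcal/mol reaction energy in electronic energy between the minima at the two ends of the path at ωB97M-V/def2-TZVP//B3LYP-D3(BJ)/def2-SVP in the gas phase. The path yields a -29.8 kcal/mol reaction energy in electronic energy between the minima at the two ends of the path at B3LYP-D3(BJ)/def2-SVP in the gas phase.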